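`F[C:9](=[CH2:1])[CH:4]=[O:8].C1C[CH:2]=[CH:7]O1`

Student: When only the group on C9 changes in this ring-forming reaction, what else changes along with the barrier?

Tutor: Of the quantities the four calculations offer, which one runs alongside the barrier from member to member? We will walk there from the structures, one step at a time.

Draw the fluoro member to begin with: `F[C:9](=[CH2:1])[CH:4]=[O:8].C1C[CH:2]=[CH:7]O1>>F[C:9]1=[CH:4][O:8][C@H:2]2CCO[C@H:7]2[CH2:1]1`. On the left stands `F[C:9](=[CH2:1])[CH:4]=[O:8]`, a chain of four atoms, O8, C4, C9 and C1, with a double bond at each of its two ends. Beside it stands `C1C[CH:2]=[CH:7]O1`, a ring of five atoms with one oxygen in it, and its double bond joins C2 and C7. C7 is the carbon bonded to the ring oxygen. Two bonds form: C1-C7 and O8-C2. The reacting atoms O8, C4, C9, C1, C7 and C2 make a ring of six atoms at the transition state. Four drawn bonds change as well. C7-C2 drops to a single bond, C1-C9 drops to a single bond, and C4-O8 drops to a single bond. C9-C4 rises to a double bond. The product, `F[C:9]1=[CH:4][O:8][C@H:2]2CCO[C@H:7]2[CH2:1]1`, carries a new ring of six atoms that holds O8, joined to the five-membered ring of the second reactant.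

Now compare the four chains: `[CH2:1]=[C:9](F)[CH:4]=[O:8]`, `[CH2:1]=[C:9](Br)[CH:4]=[O:8]` and `[CH2:1]=[C:9](Cl)[CH:4]=[O:8]`, and then `[CH2:1]=[C:9]([CH:4]=[O:8])CC`. The second reactant is the same in all of them, and the atoms that take up the new bonds carry the same labels throughout. Only the group on C9 varies. That carbon is itself one of the reacting atoms: it is bonded to C1 and to C4, it stands in the new ring, and it keeps its group in the product. The group sits on neither atom of the chain that receives a new bond, but directly next to C1. As drawn, the members fall into two groups. In the fluoro, chloro and bromo members a halogen atom is bonded to C9, and in the ethyl member a carbon atom is.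

Three questions are open now. How high is each barrier? What does the reaction energy do from member to member? Where do the two new bonds stand at the saddle point?

For the energies, what follows is electronic energy at ωB97M-V/def2-TZVP on geometries from B3LYP-D3(BJ)/def2-SVP in the gas phase wherever nothing else is named, with each barrier counted from the separated molecules. How high are the four barriers, then? In rising order of the barrier in electronic energy above the separated molecules at ωB97M-V/def2-TZVP//B3LYP-D3(BJ)/def2-SVP in the gas phase: the bromo member, 24.0 kcal/mol, and the chloro member, 24.2 kcal/mol, about the same; the fluoro member, 26.9 kcal/mol; the ethyl member, 28.4 kcal/mol. The calculation finds a range of 4.4 kcal/mol between the lowest and the highest value of the barrier in electronic energy above the separated molecules at ωB97M-V/def2-TZVP//B3LYP-D3(BJ)/def2-SVP in the gas phase in the series.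

Now turn to the right-hand side of the reaction, the finished rings. Forming `FC1=CO[C@H]2CCO[C@H]2C1` comes with a reaction energy of -29.5 kcal/mol in electronic energy between the separate, relaxed molecules of the two sides at ωB97M-V/def2-TZVP//B3LYP-D3(BJ)/def2-SVP in the gas phase for the fluoro member. For `BrC1=CO[C@H]2CCO[C@H]2C1` the computed value is a reaction energy of -31.8 kcal/mol in electronic energy between the separate, relaxed molecules of the two sides at ωB97M-V/def2-TZVP//B3LYP-D3(BJ)/def2-SVP in the gas phase for the bromo member. Next comes `ClC1=CO[C@@H]2CCO[C@@H]2C1`, with a reaction energy of -31.8 kcal/mol in electronic energy between the separate, relaxed molecules of the two sides at ωB97M-V/def2-TZVP//B3LYP-D3(BJ)/def2-SVP in the gas phase for the chloro member. And `CCC1=CO[C@@H]2CCO[C@@H]2C1` comes out with a reaction energy of -28.5 kcal/mol in electronic energy between the separate, relaxed molecules of the two sides at ωB97M-V/def2-TZVP//B3LYP-D3(BJ)/def2-SVP in the gas phase for the ethyl member. Does the reaction energy go along with the barrier here?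

Among the four members, in every pair that differs in both, the lower barrier in electronic energy above the separated molecules at ωB97M-V/def2-TZVP//B3LYP-D3(BJ)/def2-SVP in the gas phase goes with the lower reaction energy between the separate, relaxed molecules of the two sides; in one further pair the barrier differs though the reaction energy does not.

Now the saddle points themselves. The optimised structures have lengths of 2.07 Å for C1-C7 and 2.11 Å for O8-C2 at the transition state of the fluoro member and lengths of 2.03 Å for C1-C7 and 2.18 Å for O8-C2 at the transition state of the bromo member. Beside these stand lengths of 2.04 Å for C1-C7 and 2.16 Å for O8-C2 at the transition state of the chloro member and lengths of 2.06 Å for C1-C7 and 2.13 Å for O8-C2 at the transition state of the ethyl member. And the O8-C2 distance at the transition state, does it go along with the barrier?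

Among the four members, in every pair that differs in both, the lower barrier in electronic energy above the separated molecules at ωB97M-V/def2-TZVP//B3LYP-D3(BJ)/def2-SVP in the gas phase goes with the longer O8-C2 distance at the transition state; in two further pairs the barrier differs though that distance does not.

Next come bond orders, and by bond order is meant the Wiberg bond order in the IAO basis, at B3LYP-D3(BJ)/def2-SVP. How far have the forming bonds come? On average the two forming bonds stand at 40% of their change in bond order at the transition state of the fluoro member, and on average the two forming bonds stand at 38% of their change in bond order at the transition state of the bromo member. Likewise, on average the two forming bonds stand at 39% of their change in bond order at the transition state of the chloro member, and on average the two forming bonds stand at 39% of their change in bond order at the transition state of the ethyl member. Where does each saddle point stand on the path? The transition state of the ethyl member is early, and the transition state of the chloro member is early. Then, the transition state of the bromo member is early, while the transition state of the fluoro member is central.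

How evenly do the two bonds change? The calculation reports a synchronicity of 0.88 at the transition state of the fluoro member and a synchronicity of 0.79 at the transition state of the bromo member, and beside these come a synchronicity of 0.80 at the transition state of the chloro member and a synchronicity of 0.84 at the transition state of the ethyl member. Which of the two new bonds has come further? At the transition state of the chloro member, C1-C7 is further along than O8-C2, and C1-C7 is further along than O8-C2 at the transition state of the bromo member.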